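The groups at the reacting atoms can be read from the drawing of `[CH:6]#[N+:5][CH2-:9].C[N:8](C)/[CH:2]=[CH:4]/C=O>>C[N:8](C)[C@H:2]1[CH:6]=[N:5][CH2:9][C@@H:4]1C=O`. As drawn, from left to right, this step is a 1,3-dipolar cycloaddition of a nitrile ylide to an alkene. The first partner, `[CH:6]#[N+:5][CH2-:9]`, is a chain of three heavy atoms, C6, N5 and C9. C6 carries one hydrogen and is joined to N5 by a triple bond. N5 carries the formal positive charge. C9 is a methylene end with two hydrogens and the formal negative charge. Both end carbons of this chain carry hydrogen as their sole substituent. The second partner, `C[N:8](C)/[CH:2]=[CH:4]/C=O`, has its double bond between C2 and C4, and each of these carbons carries one hydrogen and one group. On C2 stands the dimethylamino group, attached through N8. On C4 stands the formyl group. The two groups are drawn trans across the double bond. The labels give the pairing of the ends: C6 meets the carbon that bears the dimethylamino group, and C9 meets the carbon that bears the formyl group. The scheme draws this one pairing and no other. Two bonds form, C6-C2 and C9-C4, and C2-C4 drops to a single bond. The drawing gives the two ends of the step and says nothing about the path between them. The formyl group and the two methyl groups on N8 appear unchanged on the right-hand side. The product, `C[N:8](C)[C@H:2]1[CH:6]=[N:5][CH2:9][C@@H:4]1C=O`, is a five-membered ring of C2, C6, N5, C9 and C4 that holds a carbon-nitrogen double bond and carries no formal charge. C2 now bears hydrogen and the dimethylamino group, C4 bears hydrogen and the formyl group, and each of these two ring carbons is drawn with a defined configuration. Counted from the separated molecules; in this class two molecules meet at the saddle point; all at B3LYP-D3(BJ)/def2-SVP, geometries and harmonic frequencies too, as ideal gases at 298.15 K and 1 atm each. Added here are the changes in zero-point energy and thermal enthalpy and the entropy term, which is minus the temperature times the change in entropy. In electronic energy 5.6 kcal/mol, in free energy 19.3 kcal/mol: this reaction's correction comes to +13.7 kcal/mol. The entropy term alone comes to +13.0 kcal/mol: at the saddle point two molecules move as one unit, and free motion has turned into vibration. 104 reactions counted for the class: a median correction of +13.2 kcal/mol, four in five between +12.6 kcal/mol and +13.8 kcal/mol; here it lies inside that range. Among these reactions a correction of +13.2 kcal/mol brought the electronic barrier to the one in free energy, within a margin of 0.6 kcal/mol, in at least four cases in five. 5.6 kcal/mol plus 13.2 kcal/mol makes 18.8 kcal/mol; computed: 19.3 kcal/mol; the gap, 0.5 kcal/mol, lies inside the margin.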